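Every atom keeps its partners through this step, and the last drawing repeats the first. Compound P is `[CH3:1][c:11]1[n:4]([c:5](-[c:9]2ccc(c[cH:2]2)F)[cH:3]c1CN1CCN(C)CC1)-[c:12]1[cH:10]ccc[c:6]1[Cl:8]`, a five-membered ring with one nitrogen, N4, which carries a benzene ring through N4-C12. Compound Q is `c1[c:24]([Cl:14])[c:20](-[c:22]2[n:15]([cH:21]n[c:19]2[Cl:17])-[c:18]2ccc(S(=O)(=O)C)c[cH:13]2)[cH:16]nc1`, a five-membered ring with two nitrogens, which carries a six-membered ring through C22-C20. In each the step is a turn around the bond linking two aromatic rings, through the plane. Both axes join a five-membered ring to a six-membered ring. The axis of compound P starts at a ring nitrogen and that of compound Q at a ring carbon, and the six-membered ring of compound Q holds a nitrogen of its own. Both energies and geometries were computed with the neural network potential OrbMol v2. Start with compound P, and look first at the atoms flanking the bond. Of the four atoms beside the axis of compound P, C5 bears an aryl ring, C11 bears a methyl group, C10 bears a hydrogen and C6 bears a chlorine. The aryl ring on C5 has fluorine at its far position, and a six-membered ring with two nitrogens hangs from the five-membered ring on a one-carbon link. Going through the plane brings C11 of compound P past C10 and C5 past C6. The twist about N4-C12 of compound P goes from about 75° at the outset to 13° at the top and to about 75° at the finish, and the dihedral angle C11-N4-C12-C6 of compound P measures -176° at the top. Where C11 of compound P passes C10, H1···H10 closes to 1.91 Å at the top, and on the edge where C5 of compound P faces C6, the closest contact at the top is C9···Cl8 at 2.86 Å. N4-C12 of compound P is 1.42 Å at the outset, 1.44 Å at the top and 1.42 Å at the finish. The angle N4-C12-C6 of compound P reads 129° at the top, against 121° at the outset and 121° at the finish. The group joined through C5-C9 of compound P turns as well. Now take compound Q, whose benzene ring on N15 has a methylsulfonyl group at its far position. Around C22-C20 of compound Q, N15 bears an aryl ring, C19 bears a chlorine, C24 bears a chlorine and C16 bears a hydrogen. In the flat form of compound Q N15 lines up with C16, and C19 with C24. The twist about C22-C20 of compound Q reads 4° at the top, against about 70° at the outset and about 65° at the finish, and the torsion angle N15-C22-C20-C24 of compound Q is 173° at the top. At the top, where N15 of compound Q meets C16, C18···H16 is down to 2.12 Å, and at the top, where C19 of compound Q meets C24, Cl17···Cl14 is down to 3.04 Å. At the outset C22-C20 of compound Q is 1.47 Å, at the top 1.49 Å, at the finish 1.47 Å. At the outset the angle C19-C22-C20 of compound Q is 132°, at the top 137°, at the finish 132°. A turn about C18-N15 of compound Q comes with the motion. The potential aims to copy ωB97M-V/def2-TZVPD. With the shapes read, turn to the energies. Gas-phase electronic energy is meant, counted from the starting form. The calculation yields a 31.9 kcal/mol barrier for compound P and a barrier of 20.7 kcal/mol for compound Q. One starting conformer of each molecule was followed. The end of compound P lies at 0.4 kcal/mol against the start, which counts as level, and end minus start of compound Q is 0.0 kcal/mol, too little to call one the lower. Compound Q passes over a barrier 11.2 kcal/mol lower than that of compound P. Keep the whole of each drawing in view when you compare them. These molecules differ in more than the groups beside the axis. The last note concerns the search itself. A single transition state was found in each molecule, and more may exist.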